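`CC(=O)O[C:1]1=[C:8](C)[CH2:4]C[CH2:5]1`

H4-H5 has to form, and H4-C4 and C5-H5 have to break. H4 is bonded to C4 and H5 to C5, so the two hydrogens that leave as one molecule start on different ring carbons. The reaction as drawn is `CC(=O)O[C:1]1=[C:8](C)[CH2:4]C[CH2:5]1>>CC(=O)O[C:1]1=[CH:5]C[CH:4]=[C:8]1C.[H][H]`. As drawn, from left to right, this step is a loss of dihydrogen from a five-membered ring (a 1,4-elimination across the ring).

The ring of the reactant holds five carbon atoms: C1, C8, C4, C5 and one methylene carbon that links C4 to C5. C1 is also bonded to C5, which closes the ring. C1 carries the oxygen of the ester group, and C8 carries a methyl group. Both groups are still in place in the drawn product. The double bond of the reactant joins C1 and C8. In the drawn product C8-C1 drops to a single bond, while C1-C5 and C4-C8 rise to double bonds. Each of C4 and C5 therefore gives up one hydrogen and takes part in a new double bond, and the methylene carbon between them stays as it is.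

The path can now be followed from the reactant end. What follows is electronic energy at B3LYP-D3(BJ)/def2-SVP in the gas phase, with each barrier counted from the minimum at the reactant end of the path, wherever nothing else is named. By bond order is meant the Wiberg bond order in the IAO basis. Where on that path does the transition state lie? The transition state is reached at 41% of the stretch of the path in which the bonds change. The atoms to watch at that place are H4, H5, C4 and C5. The point at 41% of the stretch of the path in which the bonds change has an electronic energy at B3LYP-D3(BJ)/def2-SVP in the gas phase of 62.2 kcal/mol above the minimum at the reactant end of the path, with 1.00 Å for H4-H5 (bond order 0.48), 1.57 Å for H4-C4 (0.40), 1.57 Å for C5-H5 (0.40).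

How high is the climb from the reactant end? The calculation gives a barrier of 62.2 kcal/mol above the minimum at the reactant end of the path, in electronic energy at B3LYP-D3(BJ)/def2-SVP in the gas phase. Beside it stands a barrier of 66.7 kcal/mol above the minimum at the reactant end of the path, in electronic energy at ωB97M-V/def2-TZVP//B3LYP-D3(BJ)/def2-SVP in the gas phase.

How far have the changing bonds come at the transition state, counted by bond order? The three forming and breaking bonds have made 54% of their change in bond order at the transition state, on average: by that measure (under 40% early, over 60% late) it is central; where it lies on the way, in per cent of the stretch, is another measure.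

Do H4-C4 and C5-H5 break one after the other, or as a pair? Along the path H4-C4 and C5-H5 change together. At the transition state, H4-C4 and C5-H5 are about equally far along. The path runs in one stage.

The next place to look is H4-H5, beside H4-C4 and C5-H5. The point at 74% of the stretch of the path in which the bonds change has an electronic energy at B3LYP-D3(BJ)/def2-SVP in the gas phase of 51.9 kcal/mol above the minimum at the reactant end of the path, with 0.78 Å for H4-H5 (bond order 0.85), 1.93 Å for H4-C4 (0.10), 1.92 Å for C5-H5 (0.10).

The point at 74% of that stretch is not the path's end: its energy stands 20.5 kcal/mol above the minimum at the product end of the path. The step has a 31.4 kcal/mol reaction energy between the minima at the two ends of the path, in electronic energy at B3LYP-D3(BJ)/def2-SVP in the gas phase.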